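Read off `Cl[C:4]1=[CH:6][C@@H:5](c2ccccc2)[N:9]=[N:8][CH2:2]1>>Cl[C:4](/[CH:6]=[CH:5]/c1ccccc1)=[CH2:2].[N:9]#[N:8]`: C5, a reacting atom, carries a phenyl group and one hydrogen; C2, the other carbon bound to nitrogen, is a methylene with two hydrogens; the chlorine stands on C4, the ring neighbour of C2; and C6, between C4 and C5, carries one hydrogen. As drawn, from left to right, this step is a retro-Diels-Alder loss of dinitrogen from a 3,6-dihydropyridazine to a diene.

The reactant is a single molecule with a six-membered ring, in ring order C2, N8, N9, C5, C6, C4. The ring holds one double bond between N8 and N9 and one between C4 and C6, and C5 is its stereocentre as drawn. Two bonds break, C5-N9 and C2-N8, and no bond forms between atoms that were apart. Both breaks open the ring and release N8 and N9 as dinitrogen, where N8-N9 rises to a triple bond. In the carbon chain, C4-C6 drops to a single bond, while C5-C6 and C4-C2 each rise to a double bond. The organic product is an open-chain diene: C2 is now a terminal methylene, and C5 carries its phenyl group trans to C4 across the new double bond, with the stereocentre gone.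

Both barriers count from the reactant at its lowest located minimum, at B3LYP-D3(BJ)/def2-SVP, with geometries and harmonic frequencies of that level, as an ideal gas at 298.15 K and 1 atm; in this class one molecule passes through the saddle point. To the electronic barrier are added the changes in zero-point energy and thermal enthalpy and the entropy term, which is minus the temperature times the change in entropy. This step's barrier goes from 7.1 kcal/mol in electronic energy to 5.2 kcal/mol in free energy: by -1.9 kcal/mol. -0.2 kcal/mol is the entropy term by itself: translation and nearly all rotation of the single molecule carry through to the saddle point unchanged. 337 of this class's steps give a median correction of -1.9 kcal/mol; their middle four fifths span -2.3 kcal/mol to -1.3 kcal/mol; the step told here lies inside that range. To estimate a further step of this class, take 1.9 kcal/mol off its electronic barrier and expect to be within 0.6 kcal/mol, as for at least four in five counted steps. Checked on this step itself: 5.2 kcal/mol from the rule, 5.2 kcal/mol from the calculation, a distance of 0.0 kcal/mol, inside the margin.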